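`s1[c:5]([n:4]nc1-c1ccc([N+]([O-])=O)cc1)[N:3]([C:6]([c:2]1ccccc1)=[O:1])[C@@H:7](/C=C/C)CCC`

Three rings here, in a line of sorts. A thiadiazole ring sits in the middle of the story, holding sulfur and two ring nitrogens, with N4 as the one bonded to C5. A benzene ring bearing a nitro group hangs directly from the ring carbon on the far side from C5. The plain benzene ring, entered at C2, is joined to the carbonyl carbon C6, and the thiadiazole reaches the amide nitrogen N3 through C5.

`s1[c:5]([n:4]nc1-c1ccc([N+]([O-])=O)cc1)[N:3]([C:6]([c:2]1ccccc1)=[O:1])[C@@H:7](/C=C/C)CCC`

N3 has three neighbours: the ring carbon C5, the carbonyl carbon C6, and C7, a stereocentre carrying a propyl chain and a propenyl chain. The step is a turn around the bond from carbon to nitrogen of an N-aryl amide. The axis is C6-N3, with O1 and C2 on its carbon end and C5 and C7 on its nitrogen end. The origin of both geometries and energies is a neural network potential, OrbMol v2.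

What does the drawing leave open? Which group sits beside O1 at each end of the turn? How far does the axis bond stretch on the way over? Does N3 stay in one plane? Which neighbouring groups move along with the axis? And what does the crossing cost?

Start with the sides. C5 and C7 trade places: C5 is on the side of O1 before the turn, C7 after the turn. The torsion angle O1-C6-N3-C7 reads 79° at the saddle, against about 170° before the turn and about 10° after the turn. At the transition state the dihedral angle O1-C6-N3-C5 comes to -78°; it is about -5° before the turn and about -170° after the turn. At the saddle point both groups on N3 lean toward O1, one on each face of the carbonyl plane.

Now the bonds along the amide. At the transition state C6-N3 reads 1.45 Å; it is 1.38 Å before the turn and 1.39 Å after the turn. Before the turn C6-O1 is 1.22 Å, at the saddle point 1.20 Å, after the turn 1.21 Å.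

Then the nitrogen itself. The sum of the three bond angles at N3 goes from 360° before the turn to about 355° at the transition state and to 360° after the turn. Just one of the two ways over the top was computed.

Neighbouring groups come next, beginning with the carbon end of the axis, where the plain benzene ring sits. The group joined through C6-C2 turns as well. Across the axis, the thiadiazole ring has its own part in the motion. N3-C5 turns as well on the way. At the transition state the departure from flat about N3-C5 comes to about 10°; it is about 5° before the turn and about 50° after the turn.

Now the energies, to finish the notes.

Gas-phase electronic energy is meant, measured from the first minimum, if nothing else is said. The path crosses a saddle point 10.5 kcal/mol above the start in electronic energy and carries a free energy barrier of 10.0 kcal/mol at 298 K (Grimme's treatment of low modes). The barrier rests on one starting conformer. The step ends 1.7 kcal/mol above its start in electronic energy. In free energy at 298 K, end minus start is 1.3 kcal/mol. The end point faces a barrier of 8.8 kcal/mol in electronic energy for the way back. The potential was trained to match ωB97M-V with def2-TZVPD.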